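Across this step every bond stays in place, and the drawing of the end repeats the drawing of the start; only the relation of one ring to its neighbour changes. Molecule A, `c1(=O)nc(N2CCC3(CC2)OC[C@@H](O3)C)[s:7][c:9]2[c:4]([cH:6]c(C(F)(F)F)cc12)-[n:2]1[c:3]([CH3:10])cc[c:8]1[CH3:5]`, links a pyrrole ring through its nitrogen N2 to C4 of a benzene ring. That benzene ring carries a trifluoromethyl group and is fused to a six-membered ring holding sulfur S7, a ring nitrogen and a carbonyl group. A piperidine nitrogen on the fused ring leads on to a spiro carbon shared with a five-membered ring, which contains two oxygens and bears a methyl group. Molecule B, `c1c[cH:17][c:20](-[c:13]2[c:14]([CH3:16])cc(OC)c[c:11]2[CH3:12])[n:18]2c1c(c([n:19]2)CC)N(CC1CC1)CC1CC1`, links C13 of a benzene ring with a methoxy group to C20 of a fused pair of rings, one five-membered and one six-membered, which share N18. The five-membered ring bears an ethyl group and an amino nitrogen with two cyclopropylmethyl groups.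

The step, each time, is a rotation around the bond between two aromatic rings, through the plane. In both molecules the ring on one side of the axis has a methyl group on each flanking atom, and the ring on the other side belongs to a fused system. The origin of energies and coordinates is OrbMol v2 (a neural network potential). The two differ at the axis itself: molecule A joins a ring nitrogen to a ring carbon and holds its methyl groups on a five-membered ring, whereas molecule B joins two ring carbons and holds them on a six-membered ring. The fusion atom beside the axis is a carbon bonded to sulfur in molecule A and a nitrogen bonded to a second nitrogen in molecule B. These molecules differ in more than the groups next to the axis.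

Around N2-C4 of molecule A, C8 bears a methyl group, C3 bears a methyl group, C9 belongs to a fused ring and C6 bears a hydrogen. At the saddle point C8 of molecule A faces C6 and C3 faces C9. Before the turn the twist of one ring against the other of molecule A is about 85°, at the transition state 9°, after the turn about 85°. The dihedral angle C8-N2-C4-C9 of molecule A measures 178° at the saddle. At the transition state, where C8 of molecule A meets C6, H5···H6 is down to 1.83 Å. At the saddle point, where C3 of molecule A meets C9, H10···S7 is down to 2.53 Å. N2-C4 of molecule A moves from 1.42 Å through 1.44 Å in the transition structure to 1.42 Å. The angle C3-N2-C4 of molecule A reads 131° at the saddle, against 125° before the turn and 125° after the turn. Energies are gas-phase electronic energy, counted from the first minimum. The turn demands a climb of 38.7 kcal/mol to the saddle point for molecule A. A single starting conformer stands behind each barrier. The end minus the start of molecule A is 0.0 kcal/mol, too little to call one the lower. The potential was trained to match ωB97M-V/def2-TZVPD.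

Of the four atoms beside the axis of molecule B, N18 belongs to a fused ring, C17 bears a hydrogen, C11 bears a methyl group and C14 bears a methyl group. Going through the plane brings N18 of molecule B past C14 and C17 past C11. Before the turn the twist about C20-C13 of molecule B is about 75°, at the saddle point 8°, after the turn about 80°. The dihedral angle N18-C20-C13-C11 of molecule B measures 177° in the transition structure. Where N18 of molecule B passes C14, N19···H16 closes to 2.34 Å at the transition state. On the edge where C17 of molecule B faces C11, the closest contact at the transition state is H17···H12 at 1.91 Å. C20-C13 of molecule B reads 1.50 Å in the transition state, against 1.48 Å before the turn and 1.48 Å after the turn. The angle N18-C20-C13 of molecule B moves from 118° through 125° at the transition state to 118°. The passage here requires a saddle point 32.7 kcal/mol above the start for molecule B. Each molecule has a single located transition state here, and others may exist. The end minus the start of molecule B comes to 0.2 kcal/mol, and the two count as level. Molecule A has the higher barrier, 6.0 kcal/mol above that of molecule B.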